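`COC(=O)C[N+:7](=[CH2:3])[O-:6].O=C1OC[CH:5]=[CH:4]1>>COC(=O)C[N:7]1[CH2:3][C@@H:5]2COC(=O)[C@@H:4]2[O:6]1`

`c1ccc([N+:7](=[CH2:3])[O-:6])cc1.O=C1OC[CH:5]=[CH:4]1>>O=C1OC[C@@H:5]2[CH2:3][N:7](c3ccccc3)[O:6][C@H:4]12`

One class holds both reactions shown: taken from left to right as drawn, either one is a 1,3-dipolar cycloaddition of a nitrone to an alkene.

Both reactions start from the same alkene, a five-membered unsaturated lactone in which C5 and C4 carry the double bond, with C4 bonded to the carbonyl carbon of the ring and C5 to its methylene carbon. The partner in each reaction holds the same three-atom unit: a methylene carbon, C3, is double-bonded to N7, and N7, with a formal positive charge, bears O6, with a formal negative charge. On the left-hand side of the (methoxycarbonyl)methyl member and of the phenyl member stand these two separate molecules; on the right-hand side stands one neutral bicyclic molecule. Its new bonds, in both reactions, are C3-C5 and O6-C4. C3-N7 drops to a single bond, and C5-C4 drops to a single bond. The formal charges on N7 and O6 are gone. C3, C5, C4, O6 and N7 now make up a five-membered ring, which shares C5-C4 with the lactone ring.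

The one group that is changed stands on N7, on both sides of each reaction, and thus on an atom whose bonds change. In the (methoxycarbonyl)methyl member it is a methylene carbon bearing a methyl ester, which places the ester carbonyl carbon one atom away from N7. In the phenyl member it is a benzene ring, bonded to N7 through one ring carbon.

Gas phase and electronic energy are common to the four reaction energies; at neither level is a structure relaxed again: reactants and products stand as optimised at B3LYP-D3(BJ)/def2-SVP; which member has the lower, that is the more negative, reaction energy is said only for differences above 1.0 kcal/mol; a reaction energy is, for both members, the difference between the separate, relaxed molecules of the two sides, left-hand side subtracted from right-hand side.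

The (methoxycarbonyl)methyl member has a reaction energy of -29.2 kcal/mol at M06-2X/def2-TZVP, the phenyl member one of -32.2 kcal/mol, so that the phenyl member lies 3.0 kcal/mol lower.

For the reaction energy at ωB97M-V/def2-TZVP the calculation returns -30.6 kcal/mol for the (methoxycarbonyl)methyl member and -33.6 kcal/mol for the phenyl member: the phenyl member is lower in reaction energy by 3.0 kcal/mol.

The phenyl member's reaction energy less the (methoxycarbonyl)methyl member's equals the energy of an exchange on paper, in which the phenyl member's reaction runs forwards and the (methoxycarbonyl)methyl member's backwards.

From M06-2X/def2-TZVP to ωB97M-V/def2-TZVP, -1.4 kcal/mol is the shift of the (methoxycarbonyl)methyl member's reaction energy and -1.4 kcal/mol that of the phenyl member's: the difference stays at -3.0 kcal/mol, the same to the tenth.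

Within the class (278 counted pairs from 342 reactions), the median shift of a reaction energy is 1.5 kcal/mol in size, the median change of a difference 0.4 kcal/mol; eight in ten differences change by 0.6 kcal/mol or less; a lower member is named at M06-2X/def2-TZVP in 182 pairs; at ωB97M-V/def2-TZVP that member stays lower in 168, gives way in none, and the call is too close in 14; this pair is part of that count.

On a further pair from this class, estimate the difference at ωB97M-V/def2-TZVP by the one at M06-2X/def2-TZVP; eight times out of ten the two lie within 0.6 kcal/mol; the ranking is kept in 168 of 182 ranked pairs; the 0.4 kcal/mol of a difference compares with 1.5 kcal/mol for a reaction energy on its own: at least double; agreement between the two settings is counted; the accuracy of either level is a separate matter.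

The rule holds exactly here: the difference is the same to the tenth at both settings; and the phenyl member keeps the lower reaction energy from M06-2X/def2-TZVP to ωB97M-V/def2-TZVP.

How often such an estimate holds was counted on some computed cases of the class; for further cases it may hold less often.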